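`C/[C:6](O)=[CH:9]\[CH:8]=[O:3].C=[CH2:2]`

Six reacting atoms form a ring at the saddle point of this step: C2, C6, C9, C8, O3 and H2. The reaction as drawn is `C/[C:6](O)=[CH:9]\[CH:8]=[O:3].C=[CH2:2]>>C=[CH:2][C:6](C)(O)/[CH:9]=[CH:8]\[OH:3]`.

What do the two sides of that drawing say about the bonds? On the left, C6 carries a methyl group and a hydroxyl group and is doubly bonded to C9. C8 carries O3 as a carbonyl group, and H2 is bonded to C2. On the right, C6-C2 forms and O3-H2 forms, and C2-H2 breaks. C6-C9 drops to a single bond, C8-O3 drops to a single bond, and C9-C8 rises to a double bond. C6 keeps its methyl group and its hydroxyl group, and the hydrogen H2 ends on O3.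

On which geometries do the energies stand? The saddle point and the minima on both sides were optimised at B3LYP-D3(BJ)/def2-SVP in the gas phase. Each other level named here is a single point on those geometries. The level is B3LYP-D3(BJ)/def2-SVP in the gas phase and the energies are given in electronic energy, unless something else is named; a barrier is counted from the separated molecules.

Two questions are open. How far does the barrier shift on going from the geometry's own level to each of the others? And what height does each level give for this one saddle point?

What does the dispersion term do here? At B3LYP-D3(BJ)/def2-SVP, in electronic energy, the D3(BJ) dispersion term lowers the barrier, counted from the separated molecules, by 6.4 kcal/mol.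

Next comes a change of functional and of basis set. In electronic energy in the gas phase, the change from B3LYP-D3(BJ)/def2-SVP to M06-2X/def2-TZVP//B3LYP-D3(BJ)/def2-SVP raises the barrier, counted from the separated molecules, by 4.0 kcal/mol.

One further change remains, again a single point on those geometries. In electronic energy in the gas phase, the change from B3LYP-D3(BJ)/def2-SVP to ωB97M-V/def2-TZVP//B3LYP-D3(BJ)/def2-SVP raises the barrier, counted from the separated molecules, by 5.0 kcal/mol.

The shifts are told. What, then, are the barriers themselves for this ring of six atoms at the saddle point? On the geometries optimised at B3LYP-D3(BJ)/def2-SVP, the saddle point's and those of the minima on both sides, the barrier in electronic energy above the separated molecules in the gas phase comes to 39.8 kcal/mol at B3LYP-D3(BJ)/def2-SVP, 46.2 kcal/mol at B3LYP/def2-SVP, 43.9 kcal/mol at M06-2X/def2-TZVP and 44.8 kcal/mol at ωB97M-V/def2-TZVP.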